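`C1COC([C:5]([CH2:1][CH2:3][CH:9]=[CH2:6])=[CH2:4])O1`

Look at what hangs on the chain: a dioxolane ring, five-membered, with two oxygens and three carbons, and the ring carbon between the two oxygens is bonded straight to C5. Beyond that ring, the reacting atoms carry only hydrogens and each other. The reaction as drawn is `C1COC([C:5]([CH2:1][CH2:3][CH:9]=[CH2:6])=[CH2:4])O1>>C1COC([C:5](=[CH2:1])[CH2:4][CH2:6][CH:9]=[CH2:3])O1`. As drawn, from left to right, this step is a Cope rearrangement. The reactant, `C=CCCC(=C)C1OCCO1`, is an open chain with two double bonds. C5 bears the dioxolane ring and no hydrogen, and it is joined by a double bond to C4, a methylene end. C5 is also bonded to C1, a chain methylene, C1 to C3, another chain methylene, and C3 to C9, which carries one hydrogen. C9 is joined by a double bond to C6, the second methylene end. The six reacting atoms therefore run C4, C5, C1, C3, C9, C6, with a double bond at each end of that run and the single bond C3-C1 in its middle. In the calculated saddle point these reacting atoms form a ring of six atoms, a boat. Going from left to right, C6-C4 forms and C3-C1 breaks. C9-C3 rises to a double bond and C1-C5 rises to a double bond. C6-C9 drops to a single bond and C5-C4 drops to a single bond. New in the product are the chain link between C4 and C6 and two methylene ends: C1 on C5, which still bears the dioxolane ring, and C3 on C9. Without its labels the product, `C=CCCC(=C)C1OCCO1`, is the same molecule as the reactant. Both barriers are electronic energies in the gas phase, counted from the reactant at its lowest located minimum, on geometries from B3LYP-D3(BJ)/def2-SVP. This step's barrier reads 38.4 kcal/mol at B3LYP-D3(BJ)/def2-SVP and 37.3 kcal/mol at B3LYP-D3(BJ)/def2-TZVP, a move by -1.1 kcal/mol. Its class, 506 steps computed alike, has a median of -0.3 kcal/mol for that change, with eight of ten from -1.0 kcal/mol to +0.7 kcal/mol: this step lies under the lower end of that span. The class's median move, -0.3 kcal/mol, is small: what counts on a next step of this class computed alike is the allowance: the barrier at B3LYP-D3(BJ)/def2-SVP with the median added came within 1.0 kcal/mol of the barrier at B3LYP-D3(BJ)/def2-TZVP in eight of ten or more of these steps. For this step the sum is 38.1 kcal/mol and the barrier at B3LYP-D3(BJ)/def2-TZVP 37.3 kcal/mol: 0.8 kcal/mol apart, within the allowance.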